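`O[O:7][C:3](O)(O)[CH:5]=[CH2:8]>>O[O:7][CH2:8][CH:5]=[C:3](O)O`

Two bonds trade places when the hydroperoxy group walks along the allyl chain: C3-O7 breaks and C8-O7 forms.

As drawn, the starting molecule is a vinyl group on a carbon that also holds two hydroxyl groups and the hydroperoxy group. In the product the hydroperoxy group hangs on a methylene end, and the two hydroxyl groups stand on a carbon of the alkene. C5-C8 drops to a single bond, and C3-C5 rises to a double bond. The reacting atoms O7, C3, C5 and C8 close a ring of four atoms at the transition state.

In e, and in the order reactant end of the path, transition state, product end, the labelled atoms bear these IAO charges, at B3LYP-D3(BJ)/def2-SVP: C8 -0.27, -0.15, -0.02; C5 -0.15, -0.25, -0.32; C3 0.56, 0.51, 0.42; O7 -0.24, -0.43, -0.24.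

O7 is the inner oxygen of the hydroperoxy group, the one tied to carbon on both sides of the arrow, with the hydroxyl oxygen as its other neighbour. For this atom the calculation finds that O7 is more negative at the transition state than at either end of the path: by 0.19 e than at the reactant end, by 0.19 e than at the product end. C8 is the terminal methylene carbon of the vinyl group, the landing place of O7. On the charge side, among the labelled atoms C8 has become more positive by 0.12 e on the way to the transition state, more than any other. Looking at the four ring atoms as a set, taken together, the labelled atoms bear more charge, whatever its sign, at the transition state than at either end of the path.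

In the order reactant end of the path, transition state, product end, the bonds that change have these Wiberg orders (IAO basis, at B3LYP-D3(BJ)/def2-SVP): C8-O7 0.01, 0.37, 0.93; C3-O7 0.90, 0.24, 0.02; C5-C8 1.97, 1.51, 1.03; C3-C5 0.97, 1.28, 1.67.

How evenly do the oxygen's old bond C3-O7 and its new bond C8-O7 share the work at the saddle point? In the computed bond orders, the synchronicity at the transition state is 0.69: it is counted only over the bonds that form or break (C8-O7 and C3-O7), not over those that only change their order, and 1 would mean that all of them have gone through the same share of their change in bond order.

What remains is the price of moving the hydroperoxy group from C3 to C8 through the ring of four atoms. For this step the calculation gives a barrier in electronic energy above the minimum at the reactant end of the path at ωB97M-V/def2-TZVP//B3LYP-D3(BJ)/def2-SVP in the gas phase that comes to 53.8 kcal/mol.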